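The four-membered ring of `CC(C)[C@@H:8]1[C:1](=O)[CH:5]=[C:2]1Cl` runs C1, C5, C2, C8 and back to C1. C1 is the carbonyl carbon and carries the oxygen. C5 carries one hydrogen and is joined to C2 by the one carbon-carbon double bond of the ring. C2 carries the chlorine. C8 is the one saturated ring carbon: it bears a hydrogen and the isopropyl group, it is a stereocentre, and it is bonded to both C1 and C2. The molecule is thus a cyclobutenone, with the chlorine on the alkene carbon next to C8 and the isopropyl group on the carbon next to the carbonyl.

The step in question is `CC(C)[C@@H:8]1[C:1](=O)[CH:5]=[C:2]1Cl>>CC(C)/[CH:8]=[C:2](\Cl)[CH:5]=[C:1]=O`. Read atom by atom, every substituent stays where it was: the oxygen on C1, the hydrogen on C5, the chlorine on C2, the isopropyl group on C8. No atom enters or leaves, so the product is an isomer of the reactant. The one connection missing on the right is C1-C8: this bond breaks, and the ring opens. Valence does the rest. C1 now lacks one bond and keeps its carbon-oxygen double bond, so C1-C5 rises to a double bond and C1 becomes the central carbon of a ketene. C8 lacks one bond as well, and C2-C8 rises to a double bond. C2 has room for four bonds only, so C5-C2 drops to a single bond. The result, `CC(C)/[CH:8]=[C:2](\Cl)[CH:5]=[C:1]=O`, is an open chain with the ketene at one end and the isopropyl group at the other, and C8 is no stereocentre in it. All of this belongs to a single step, so one saddle point separates the two structures. What remains to be asked is how high that saddle point stands.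

Energies are electronic, at B3LYP-D3(BJ)/def2-SVP; the barrier is counted from the minimum at the reactant end of the path; each number in a solvent rests on single points at the gas-phase geometries and is set against the gas phase; 0.5 kcal/mol or less counts as about the same. For this ring opening the calculation gives a barrier of 23.3 kcal/mol in the gas phase. In the conductor-like model acetonitrile raises the barrier by 1.3 kcal/mol and toluene raises it by 0.7 kcal/mol. In SMD acetonitrile raises the barrier by 1.6 kcal/mol and toluene raises it by 1.0 kcal/mol. The conductor-like model and SMD lie within 0.5 kcal/mol of each other in the barrier, for each solvent. By charge is meant the IAO charge. The labelled atoms are the four ring carbons as drawn, C1, C2, C5 and C8: C1-C8 breaks, C1-C5 and C2-C8 each rise to a double bond, and C5-C2 drops to a single bond. The labelled atoms bear 0.18 e more charge, whatever its sign, at the transition state than at the reactant end of the path. Of every 100 steps computed alike whose labelled atoms bear over 0.10 e more charge, signs aside, at the transition state, acetonitrile in the conductor-like model lowers the barrier in 64, leaves it about the same in 20 and raises it in 16: this step is one of the 16 with the higher barrier; in SMD acetonitrile raises this step's barrier.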